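Student: How high is the barrier when this nitrone adds to propyne, and what does the transition state look like?

Let me begin with what a forecaster could see when asked the same thing, and what it could see nothing of. It had the drawn structures, the list of bonds that change, and the method and medium that would be used. It had no energy, no length, no bond order. The reaction as drawn is `C1CC1[N+:6](=[CH2:8])[O-:7].C[C:3]#[CH:5]>>C[C:3]1=[CH:5][O:7][N:6](C2CC2)[CH2:8]1`, and partner A is `[CH2:8]=[N+:6]([O-:7])C1CC1`, which bears N6, O7 and C8, and partner B is `[CH:5]#[C:3]C`, which bears C3 and C5. Reading the drawing, two new bonds appear: C8-C3 forms and O7-C5 forms. These close a ring of five atoms in the product, made of C3, C5, O7, N6 and C8. The cyclopropyl ring stays on N6 and the methyl group stays on C3. In the same step C8-N6 drops to a single bond and C3-C5 drops to a double bond.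

Now the forecast. The forecaster reasoned, probably mistakenly, that the methyl group should make C3 the more nucleophilic end of the triple bond, a role that in propyne usually falls to the terminal carbon, C5. It thought of C8 as the electrophilic end of the other molecule, so it expected the contact of C8 with C3 to be the tighter of the two new contacts at the saddle point. The contact of O7 with C5 should then be somewhat longer, in the forecaster's view. The forecaster judged that the cyclopropyl group would change the electronics hardly at all. On the barrier, the forecaster argued that an alkyne with nothing but a methyl group on it should be an unactivated reaction partner. It also assumed that the complex of the two molecules would lie somewhat below the separated molecules, which it expected to add to a climb counted from that complex. On the look of the saddle point, the forecaster pictured an alkyne still close to linear and a ring that would have closed only a little, so its guess was an early transition state.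

We can now go through the computed results in the same sequence, starting with geometry. In the optimised saddle point the reacting atoms form a ring of five atoms, and the carbon-carbon contact appears as C8-C3 measuring 2.15 Å at the transition state. The forecast of 2.20 Å for C8-C3 was 0.05 Å too long, which counts as a hit. For scale, the finished bond appears as C8-C3 measuring 1.51 Å at the product end of the path. The contact to oxygen comes out as O7-C5 measuring 2.12 Å at the transition state. On that distance, the forecast of 2.35 Å for O7-C5 was 0.23 Å too long. The finished ring has O7-C5 measuring 1.36 Å at the product end of the path.

Lengths alone leave open how much bonding is in place, and for that we need one definition: by bond order is meant the Wiberg bond order in the IAO basis, by charge the IAO charge, at B3LYP-D3(BJ)/def2-SVP. With that settled, the bond order of C8-C3 at the transition state, 0.37, and that of O7-C5, 0.32, are about the same. The old multiple bonds can be read the same way: the calculation finds a bond order of 2.47 for C3-C5 at the transition state and a bond order of 1.37 for C8-N6. As a share of the whole change, the two forming bonds have made 33% of their change in bond order on average. Where the saddle point lies along the path is the next question, and the blind forecast that the transition state would be early holds: the saddle point is early.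

What remains is your first question, the height of the climb. A word on conventions comes before any energy: what follows is electronic energy at ωB97M-V/def2-TZVP on geometries from B3LYP-D3(BJ)/def2-SVP in the gas phase wherever nothing else is named, with each barrier counted from the complex of the two partners. The product end of the path lies at a reaction energy of -40.6 kcal/mol in electronic energy between the minima at the two ends of the path at ωB97M-V/def2-TZVP//B3LYP-D3(BJ)/def2-SVP in the gas phase. To get there the pair has to cross a barrier in electronic energy above the complex of the two partners at ωB97M-V/def2-TZVP//B3LYP-D3(BJ)/def2-SVP in the gas phase that comes to 21.4 kcal/mol. Against this value, the blind forecast of 14.5 kcal/mol for the barrier in electronic energy above the complex of the two partners at ωB97M-V/def2-TZVP//B3LYP-D3(BJ)/def2-SVP in the gas phase was 6.9 kcal/mol too low.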